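`[Au+:3]<-1(<-[C:5]2N(C=CN2c2c(C(C)C)cccc2C(C)C)c2c(C(C)C)cccc2C(C)C)<-[C:4](#[C:1]1c1cc(ccc1[NH2:2])-c1nsc2c1c(N)ncn2)C`

Au3 is bonded to the carbene carbon C5 and to the alkyne carbons C1 and C4. C1 carries an aryl ring, C4 carries a methyl group, and the amine N2 sits on the ring carbon next to the one bearing C1. Here is the step: `[Au+:3]<-1(<-[C:5]2N(C=CN2c2c(C(C)C)cccc2C(C)C)c2c(C(C)C)cccc2C(C)C)<-[C:4](#[C:1]1c1cc(ccc1[NH2:2])-c1nsc2c1c(N)ncn2)C>>[Au:3](<-[C:5]1N(c2c(C(C)C)cccc2C(C)C)C=CN1c1c(C(C)C)cccc1C(C)C)[C:1]1=[C:4](C)[NH2+:2]c2ccc(-c3nsc4ncnc(N)c34)cc12`. The ligands of Au3 at the start include a bis(diisopropylphenyl) imidazolylidene carbene. The step is the closure of a five-membered ring by a neighbouring heteroatom on a gold-bound alkyne. By the drawing, C4-N2 forms while Au3-C4 breaks. A neural network potential named OrbMol v2 yielded the geometries and energies. The complex bears a single positive charge overall, and the counterion was left out.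

The forecaster had the drawing, the kind of step, the method and a note on the starting form, and no number. The forecaster took the carbene as a strong donor that held the gold as a soft cation, kept the metal linear and left the alkyne only moderately electrophilic, with its bulk too far away to matter. It reasoned that attack at C4 needed the gold to slip towards C1, and it judged that the methyl on C4 added slight hindrance while helping to carry positive charge. The forecaster judged the amine a weak nucleophile, its lone pair conjugated with the ring and further drained by the heteroaryl group para to it. It reasoned that bending the tether for a closure from within the ring added strain, and that a new ammonium centre had nothing around it to share its charge in the gas phase, and it expected a moderate barrier. The product gained a carbon-nitrogen sigma bond and a strong gold-vinyl bond but lost the amine conjugation, and its ring was not yet aromatic with N2 still bearing its hydrogens, so the forecaster leaned slightly uphill. For a step that near thermoneutral, it expected a saddle point central to somewhat late.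

Now I turn to the calculation. OrbMol v2 imitates ωB97M-V/def2-TZVPD; a small network taught at that level on like steps corrected its electronic energies. I take the energies first. Gas-phase electronic energy is meant, counted from the starting form. I find a saddle point 16.2 kcal/mol above the start. The path was followed from a single starting conformer. The guess for the barrier, 17.0 kcal/mol, lay 0.8 kcal/mol too high. Counted from the start, the final form is 2.4 kcal/mol lower. The step also has a return barrier of 18.6 kcal/mol. The guess of 3.0 kcal/mol for the end minus the start turned out 5.4 kcal/mol too high. Zero-point energy is left out of the electronic energies. Just this step of the cycle was computed. Now I read the geometry.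

How far has the new bond come? At the transition state C4-N2 is 2.28 Å, after the step 1.53 Å. For C4-N2 at the saddle point the forecast came to 2.00 Å, 0.28 Å too short. What happens to the bond that breaks? Before the step Au3-C4 is 2.25 Å, at the transition state 2.78 Å, after the step 3.11 Å. For Au3-C4 at the transition state the guess stood at 2.80 Å, 0.02 Å too long. Where does the gold go? At the saddle point Au3-C1 measures 2.08 Å; it is 2.25 Å before the step and 2.04 Å after the step. What happens to the alkyne? C1-C4 is 1.23 Å before the step, 1.26 Å in the transition structure and 1.33 Å after the step. The angle Au3-C1-C4 passes from 74° through 111° in the transition structure to 133°. And the carbene? Before the step Au3-C5 is 2.03 Å, at the transition state 2.03 Å, after the step 2.04 Å. The angle C5-Au3-C1 runs from 170° at the saddle point to 171° after the step.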